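Student: If a paper quotes a barrier for this cycloaddition, how much does the number depend on the level that stands behind it?

Let us begin with the two molecules as drawn. The diene `C/[CH:8]=[CH:6]/[CH:2]=[CH2:9]` has four reacting carbons in a row, C9, C2, C6 and C8. C9 is a methylene end and carries nothing but hydrogen, while C8 bears a methyl group. The partner `C/[CH:1]=[CH:4]/C=O` reacts through its carbon-carbon double bond C4-C1. C1 bears a methyl group and C4 bears the aldehyde group.

The product `C[C@@H:8]1[CH:6]=[CH:2][CH2:9][C@H:4](C=O)[C@H:1]1C` tells which bonds must change. C9-C4 forms and C8-C1 forms, and with these two new bonds a six-membered carbocycle closes. Within the diene, C9-C2 drops to a single bond and C6-C8 drops to a single bond, while C2-C6 rises to a double bond. In the other partner, C4-C1 drops to a single bond. In the product the two methyl-bearing carbons C8 and C1 are neighbours, and the aldehyde-bearing C4 sits next to the former methylene end C9.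

At the saddle point the reacting atoms form a ring of six atoms, with the diene s-cis and the approach endo. This saddle point, and the minima on both sides of it, were optimised at B3LYP-D3(BJ)/def2-SVP in the gas phase. Every other level is a single point on those geometries.

What does each change of level do to the barrier? And what does the barrier itself come to at each level? For the convention, energies are given in electronic energy at B3LYP-D3(BJ)/def2-SVP in the gas phase, unless something else is named, and a barrier is counted from the separated molecules.

Take the shifts one level after another. To begin, in electronic energy in the gas phase, the change from B3LYP-D3(BJ)/def2-SVP to B3LYP-D3(BJ)/def2-TZVP//B3LYP-D3(BJ)/def2-SVP raises the barrier, counted from the separated molecules, by 4.4 kcal/mol. Next, in electronic energy in the gas phase, the change from B3LYP-D3(BJ)/def2-SVP to PBE0-D3(BJ)/def2-SVP//B3LYP-D3(BJ)/def2-SVP lowers the barrier, counted from the separated molecules, by 1.8 kcal/mol. Then, in electronic energy in the gas phase, the change from B3LYP-D3(BJ)/def2-SVP to PBE0-D3(BJ)/def2-TZVP//B3LYP-D3(BJ)/def2-SVP raises the barrier, counted from the separated molecules, by 1.5 kcal/mol. Going on, in electronic energy in the gas phase, the change from B3LYP-D3(BJ)/def2-SVP to ωB97M-V/def2-TZVP//B3LYP-D3(BJ)/def2-SVP raises the barrier, counted from the separated molecules, by 6.4 kcal/mol. For the remaining level, in electronic energy in the gas phase, the change from B3LYP-D3(BJ)/def2-SVP to ωB97X-D/def2-SVP//B3LYP-D3(BJ)/def2-SVP raises the barrier, counted from the separated molecules, by 3.7 kcal/mol.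

Now the heights themselves: on the geometries optimised at B3LYP-D3(BJ)/def2-SVP, the saddle point's and those of the minima on both sides, the barrier in electronic energy above the separated molecules in the gas phase comes to 13.9 kcal/mol at B3LYP-D3(BJ)/def2-SVP, 18.3 kcal/mol at B3LYP-D3(BJ)/def2-TZVP, 12.0 kcal/mol at PBE0-D3(BJ)/def2-SVP, 15.4 kcal/mol at PBE0-D3(BJ)/def2-TZVP, 20.2 kcal/mol at ωB97M-V/def2-TZVP and 17.6 kcal/mol at ωB97X-D/def2-SVP.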